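`CC(=O)/[CH:9]=[N+:1](\C)[CH2-:2].C[Se][CH:7]=[CH2:6]>>C[Se][C@@H:7]1[CH2:2][N:1](C)[C@H:9](C(C)=O)[CH2:6]1`

`C=C/[CH:9]=[N+:1](\C)[CH2-:2].C[Se][CH:7]=[CH2:6]>>C=C[C@H:9]1[N:1](C)[CH2:2][C@@H:7]([Se]C)[CH2:6]1`

One class holds both reactions shown: taken from left to right as drawn, either one is a 1,3-dipolar cycloaddition of an azomethine ylide to an alkene.

The single change between the two structures is the group on C9: the acetyl member has an acetyl group there, and the vinyl member has a vinyl group. On the left-hand side of each reaction stand two separate molecules. One is the azomethine ylide, with a positive N1 that carries a methyl group, a double bond from N1 to C9, and a negative methylene end at C2. The other is an alkene, C6 double-bonded to C7, with a methylseleno group on C7. On the right-hand side stands one uncharged molecule, with a ring of five atoms running N1, C2, C7, C6, C9. The right-hand side has two bonds that the left-hand side has not: C9-C6 and C2-C7. Each joins an end of the ylide to an end of the alkene. C6-C7 drops to a single bond. The ylide's carbon-nitrogen double bond is gone too, and a single bond stands in its place. The changed group sits directly on C9, an atom whose bonds change. On the left-hand side C9 is a carbon end of the ylide, and on the right-hand side it is a ring carbon between N1 and C6.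

Only the medium changes; the reaction energies stay electronic and at B3LYP-D3(BJ)/def2-SVP; reactants and products keep their gas-phase structures, and the solvent model is applied to these in a single-point calculation; a reaction energy is, for both members, the difference between the separate, relaxed molecules of the two sides, left-hand side subtracted from right-hand side; a difference of 1.0 kcal/mol or less is too close to call; above that, the lower reaction energy is the more negative or less positive one.

In the gas phase the reaction energy of the acetyl member is -52.7 kcal/mol and that of the vinyl member -61.1 kcal/mol; the vinyl member's reaction energy is the lower of the two, by 8.4 kcal/mol.

The acetyl member's reaction energy in a conductor-like polarizable continuum model of acetonitrile amounts to -49.5 kcal/mol, the vinyl member's to -57.2 kcal/mol: the vinyl member is lower in reaction energy by 7.7 kcal/mol.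

The vinyl member's reaction energy less the acetyl member's equals the energy of an exchange on paper, in which the vinyl member's reaction runs forwards and the acetyl member's backwards.

From the gas phase to the conductor-like model of acetonitrile, +3.2 kcal/mol is the shift of the acetyl member's reaction energy and +3.9 kcal/mol that of the vinyl member's; the difference reads -8.4 kcal/mol in the gas phase and -7.7 kcal/mol in the conductor-like model of acetonitrile and so changes by 0.7 kcal/mol.

In this class, where 381 pairs of 354 reactions are counted, signs aside, the median is 4.3 kcal/mol for a reaction energy's shift and 0.5 kcal/mol for a difference's change, and 1.0 kcal/mol bounds the change in eight pairs out of ten; 298 pairs can be ranked in the gas phase, and in the conductor-like model of acetonitrile the ranking is unchanged in 280, reversed in none and lost, as too close, in 18; this pair is part of that count.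

For a pair of the class that was not counted, estimate the difference in the conductor-like model of acetonitrile by the one in the gas phase; eight times out of ten the two lie within 1.0 kcal/mol; of the 298 ranked pairs the ranking survives in 280; for a single reaction energy the median shift is 4.3 kcal/mol, two times the difference's 0.5 kcal/mol or more; whether the continuum model is right in itself, these counts do not say.

Held against that rule, this pair's difference changes by 0.7 kcal/mol, within the rule's 1.0 kcal/mol; and the vinyl member keeps the lower reaction energy from the gas phase to the conductor-like model of acetonitrile.

How often such an estimate holds was counted on some computed cases of the class; for further cases it may hold less often.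

With the geometries unchanged, a better level, ωB97M-V/def2-TZVP, gives gas-phase reaction energies of -59.0 kcal/mol for the acetyl member and -69.5 kcal/mol for the vinyl member.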